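In the sulfine `[O-:3]/[S+:4]=[CH:8]/C1CCC1`, the carbon C8 carries one hydrogen and a cyclobutyl ring and is doubly bonded to S4, and S4 bears O3. As drawn, S4 has a formal positive charge and O3 a formal negative charge. The alkyne `FC(F)(F)[C:1]#[C:7]C(F)(F)F` has a trifluoromethyl group on each of its carbons, C1 and C7, and these two groups are its only substituents. The reaction as drawn is `C1CC(/[CH:8]=[S+:4]/[O-:3])C1.FC(F)(F)[C:1]#[C:7]C(F)(F)F>>FC(F)(F)[C:1]1=[C:7](C(F)(F)F)[O:3][S:4][C@@H:8]1C1CCC1`.

As drawn, from left to right, this step is a 1,3-dipolar cycloaddition of a sulfine (a thiocarbonyl oxide) to an alkyne.

The drawing shows what has to change. C8-C1 forms and O3-C7 forms. C8-S4 drops to a single bond, and C1-C7 goes from a triple to a double bond. The product holds a ring of five atoms, with C1, C7, O3, S4 and C8 in that sequence, and both trifluoromethyl groups stay on the ring's carbon-carbon double bond.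

At the saddle point of this step, the reacting atoms form a ring of five atoms. The saddle point and the minima on both sides were optimised at B3LYP-D3(BJ)/def2-SVP, and each other level is a single point on those geometries. How high is the barrier at the level of the geometry, and what do the other levels give on the same structures? The level is B3LYP-D3(BJ)/def2-SVP in the gas phase and the energies are given in electronic energy, unless something else is named; a barrier is counted from the separated molecules. The starting value is a barrier of 2.5 kcal/mol in electronic energy above the separated molecules at B3LYP-D3(BJ)/def2-SVP in the gas phase. The first single point changes the basis set alone and gives a barrier of 3.2 kcal/mol in electronic energy above the separated molecules at B3LYP-D3(BJ)/6-31G(d)//B3LYP-D3(BJ)/def2-SVP in the gas phase. The next brings in another functional and another basis set, and it has a barrier of 6.6 kcal/mol in electronic energy above the separated molecules at M06-2X/6-311+G(d,p)//B3LYP-D3(BJ)/def2-SVP in the gas phase. The last keeps that functional with a further basis set, and the calculation arrives at a barrier of 13.5 kcal/mol in electronic energy above the separated molecules at M06-2X/def2-TZVP//B3LYP-D3(BJ)/def2-SVP in the gas phase.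

Now the reaction energies, in the same sequence of levels. The level of the geometry has a reaction energy of -73.8 kcal/mol in electronic energy between the separate, relaxed molecules of the two sides at B3LYP-D3(BJ)/def2-SVP in the gas phase. Next comes a reaction energy of -71.3 kcal/mol in electronic energy between the separate, relaxed molecules of the two sides at B3LYP-D3(BJ)/6-31G(d)//B3LYP-D3(BJ)/def2-SVP in the gas phase. The third entry is a reaction energy of -72.6 kcal/mol in electronic energy between the separate, relaxed molecules of the two sides at M06-2X/6-311+G(d,p)//B3LYP-D3(BJ)/def2-SVP in the gas phase. The fourth is a reaction energy of -60.6 kcal/mol in electronic energy between the separate, relaxed molecules of the two sides at M06-2X/def2-TZVP//B3LYP-D3(BJ)/def2-SVP in the gas phase.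

How far does each barrier stand from the value at the level of the geometry? Taking the single points in the same sequence, set against B3LYP-D3(BJ)/def2-SVP, B3LYP-D3(BJ)/6-31G(d)//B3LYP-D3(BJ)/def2-SVP moves the barrier, counted from the separated molecules, by 0.7 kcal/mol, which counts as about the same, both in electronic energy in the gas phase. For the next level, set against B3LYP-D3(BJ)/def2-SVP, M06-2X/6-311+G(d,p)//B3LYP-D3(BJ)/def2-SVP raises the barrier, counted from the separated molecules, by 4.1 kcal/mol, both in electronic energy in the gas phase. Finally, set against B3LYP-D3(BJ)/def2-SVP, M06-2X/def2-TZVP//B3LYP-D3(BJ)/def2-SVP raises the barrier, counted from the separated molecules, by 11.0 kcal/mol, both in electronic energy in the gas phase.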